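The bonds to make in `C[c:10]1[n:3][n:7][cH:6][n:9][n:2]1.COC[C:4](C)=[CH2:11]>>COC[C@@:4]1(C)[C@:10]2(C)[N:3]=[N:7][C@@H:6]([N:9]=[N:2]2)[CH2:11]1` are C10-C4 and C6-C11, and no bond has to break outright. Everything else is a change of bond order. Start with the ring in `C[c:10]1[n:3][n:7][cH:6][n:9][n:2]1`: six atoms, running C10, N3, N7, C6, N9, N2 and back to C10. That makes four nitrogens and two carbons, with the nitrogens in adjacent pairs, N3 next to N7 and N2 next to N9. C10 and C6 stand opposite each other across the ring. C10 carries the methyl group, and C6 carries a single hydrogen. The other molecule, `[CH2:11]=[C:4](C)COC`, brings one carbon-carbon double bond, C4-C11. C4 carries a methyl group and a methoxymethyl group, and C11 is a bare methylene end.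

The labels say how the two molecules meet: the alkene carbons add across the ring, C4 onto C10 and C11 onto C6, in the same step. The substituted alkene carbon therefore lands on the ring carbon with the methyl group, and C4 and C10 end up as neighbours, each carrying no hydrogen. Now read the bonds in `COC[C@:4]1(C)[CH2:11][C@H:6]2[N:7]=[N:3][C@:10]1(C)[N:2]=[N:9]2`. C4-C11 drops to a single bond. C10-N2, C10-N3, N9-C6 and N7-C6 each drop to a single bond. N2-N9 and N3-N7 each rise to a double bond. C10 and C6 are now bridgeheads, joined by three bridges of two atoms each: N3 and N7, N2 and N9, C4 and C11. Any two of those bridges close a six-membered ring through C10 and C6, so the product holds three such rings. C6 keeps its hydrogen, C11 keeps its two hydrogens, and the methoxymethyl group stays on C4 throughout. Anyone planning this reaction has one question about that bridged product: how high is the barrier to reach it?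

No structure was relaxed in a solvent: each number there rests on single points at the gas-phase geometries and is set against the gas phase; energies are electronic, at B3LYP-D3(BJ)/def2-SVP, the barrier counted from the complex of the two partners; 0.5 kcal/mol or less counts as about the same. For this step the calculation finds a barrier of 17.5 kcal/mol in the gas phase. Acetonitrile lowers the barrier by 1.6 kcal/mol in the conductor-like model and lowers it by 0.9 kcal/mol in SMD. Toluene lowers the barrier by 0.8 kcal/mol in the conductor-like model and raises it by 0.5 kcal/mol in SMD: the second counts as about the same as in the gas phase. In the conductor-like model the barrier comes out 0.8 kcal/mol lower in acetonitrile than in toluene. By charge is meant the IAO charge. The labelled atoms are the ring atoms C10, N3, N7, C6, N9 and N2 and the alkene carbons C4 and C11; at them C10-C4 and C6-C11 form, C4-C11, C10-N2, C10-N3, N9-C6 and N7-C6 drop to single bonds, and N2-N9 and N3-N7 rise to double bonds. Signs aside, the labelled atoms bear about as much charge at the transition state as at the reactant end of the path. In every 100 steps computed alike whose labelled atoms bear about as much charge, signs aside, at the transition state, acetonitrile in the conductor-like model lowers the barrier in 51, raises it in 16 and leaves it about the same in 33: this step belongs to the 51 with the lower barrier; in SMD acetonitrile lowers this step's barrier.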